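`C[C:3]#[N:1].C=[N:6][C:9](=C)C`

Two bonds have to be made, N6-C3 and C9-N1, and one has to be broken, C9-N6. The partners are the nitrile `C[C:3]#[N:1]` and `C=[N:6][C:9](=C)C`, in which N6 carries a methylene end on one side and, through C9, an isopropenyl group on the other. In the product `C=[N:6]/[C:3](C)=[N:1]\[C:9](=C)C` the two nitrile atoms stand between N6 and C9: N6 is now joined to C3, N1 to C9, and the triple bond C3-N1 drops to a double bond. The nitrile has thus been inserted into the single bond between N6 and C9. At the saddle point the four reacting atoms N6, C3, N1 and C9 form a ring of four atoms. The geometry of this saddle point, and those of the minima on both sides of it, were optimised at B3LYP-D3(BJ)/def2-SVP in the gas phase; every other level enters as a single point on these structures.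

How high does a saddle point lie at which one single bond is given up while two new ones close across a triple bond? And how does the answer depend on the level that is asked? For what comes next, the level is B3LYP-D3(BJ)/def2-SVP in the gas phase and the energies are given in electronic energy, unless something else is named; a barrier is counted from the separated molecules. The geometry's own level yields a barrier of 58.1 kcal/mol in electronic energy above the separated molecules at B3LYP-D3(BJ)/def2-SVP in the gas phase. The next level to be asked returns a barrier of 65.1 kcal/mol in electronic energy above the separated molecules at M06-2X/def2-TZVP//B3LYP-D3(BJ)/def2-SVP in the gas phase. As to the difference, set against B3LYP-D3(BJ)/def2-SVP, M06-2X/def2-TZVP//B3LYP-D3(BJ)/def2-SVP raises the barrier, counted from the separated molecules, by 7.0 kcal/mol, both in electronic energy in the gas phase. The third level in the series leads to a barrier of 64.4 kcal/mol in electronic energy above the separated molecules at ωB97M-V/def2-TZVP//B3LYP-D3(BJ)/def2-SVP in the gas phase. Here, set against B3LYP-D3(BJ)/def2-SVP, ωB97M-V/def2-TZVP//B3LYP-D3(BJ)/def2-SVP raises the barrier, counted from the separated molecules, by 6.3 kcal/mol, both in electronic energy in the gas phase.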